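I start with what the forecaster could see. It had the two drawn structures, the list of bonds that change, the method and the medium. It had no energy, no length, no bond order.

I look at the same drawing. The reactant is `N[C:6]1=[C:5](O)[CH2:3][N:7]=[N:4]1`. It is a five-membered ring. The ring atoms are C3, C5, C6, N4 and N7. C3 is a methylene carbon, joined to C5 on one side and to N7 on the other. C5 carries the hydroxyl group. C6 carries the amino group. The product is `N[C:6](=[N+:4]=[N-:7])[C:5](O)=[CH2:3]`, an open chain. One bond breaks: C3-N7 is lost. Nothing new forms. C3-C5 rises to a double bond. C5-C6 drops to a single bond. C6-N4 rises to a double bond, and C6 ends up carrying the two nitrogens as a diazo unit, with N7 at the outer end.

Now the forecast. The forecaster reasoned that the only cost would be the cleavage of the ring bond between carbon and nitrogen. It reasoned that this cost would be paid back while the diazo unit and the enol double bond build up. The forecaster thought that the amino group would stabilise the diazo carbon (probably a mistake, as a π donor tends to destabilise that electron-rich carbon), and that the hydroxyl group would help the open chain as well. The forecaster mistakenly assumed that the closed ring would profit from neither, though both groups are conjugated with the ring's C5-C6 double bond. It therefore expected a moderate barrier. For the breaking bond it expected a typical stretch beyond the resting length. The forecaster judged that a product-favouring energy balance should pull the saddle point toward the reactant, and it thought that the stretch should push it the other way. Its guess for the position would therefore be central.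

I turn to the calculation, geometry before energy. The ring bond starts from a C3-N7 distance of 1.48 Å at the reactant end of the path. At the saddle point I find a C3-N7 distance of 2.29 Å at the transition state. On that length, the forecast of 2.10 Å for C3-N7 was 0.19 Å too short.

Next I need the height, and a convention for it: barriers are counted from the minimum at the reactant end of the path; unless something else is named they are given in electronic energy, in the gas phase, at M06-2X/def2-TZVP//B3LYP-D3(BJ)/def2-SVP. The ring opening costs a barrier of 38.7 kcal/mol in electronic energy above the minimum at the reactant end of the path at M06-2X/def2-TZVP//B3LYP-D3(BJ)/def2-SVP in the gas phase. The blind forecast of 26.0 kcal/mol for the barrier in electronic energy above the minimum at the reactant end of the path at M06-2X/def2-TZVP//B3LYP-D3(BJ)/def2-SVP in the gas phase was 12.7 kcal/mol too low.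

What remains is where the saddle point sits along the path. A word on definitions: charges are IAO charges and bond orders are Wiberg bond orders in the IAO basis, at B3LYP-D3(BJ)/def2-SVP. The breaking bond retains a bond order of 0.41 for C3-N7 at the transition state, and C3-N7 stands at 64% of its change in bond order. As to the position, the blind forecast that the transition state would be central does not hold: this is a late transition state.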